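What happens between these two structures, and which bonds change between which atoms?

Look at what sits at the reacting atoms in `FC(F)(F)c1ccc(-c2cc[n:3][c:7]([N:6]=[N+:1]=[N-:5])c2)cc1>>FC(F)(F)c1ccc(-c2cc[n:3]3[n:5][n:1][n:6][c:7]3c2)cc1`. The step drawn here, read from left to right, is an azide-tetrazole ring closure.

The molecule on the left is a pyridine. Its ring nitrogen is N3, which bears neither a hydrogen nor a substituent. Next to it in the ring stands C7, and C7 bears the azide group through N6. The azide chain runs from N6 through N1 to N5: N1, in the middle, carries a formal plus charge, and N5, at the end, carries a formal minus charge. The pyridine's other substituent is a phenyl ring on the carbon para to N3, and this phenyl ring has a trifluoromethyl group para to its link with the pyridine.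

In the product on the right, N5 is bonded to N3. N3-N5 is the one new bond drawn, and it closes the end of the chain onto the pyridine nitrogen. C7-N6, a single bond in the azide, gains double-bond character. The product has a five-membered ring of N3, N5, N1, N6 and C7, which shares N3 and C7 with the six-membered ring. N3 now has three neighbours, and the product is drawn with no formal charges.

Every structure stays as optimised in the gas phase; a solvent model changes the energy alone; barriers are told in electronic energy, at B3LYP-D3(BJ)/def2-SVP; as its zero a barrier has the reactant at its lowest located minimum. In the gas phase this step's barrier is 20.8 kcal/mol; in a conductor-like polarizable continuum model of acetonitrile it is 19.3 kcal/mol, and the shift is -1.5 kcal/mol. With 414 steps of this class counted, the barrier shifts by a median of -1.2 kcal/mol, in eight of ten steps by -1.8 kcal/mol to -0.5 kcal/mol; this step belongs to those counted and lies within that span. When a further step of the class is taken up, the class's rule gives that step's barrier in the conductor-like model of acetonitrile as the one in the gas phase less 1.2 kcal/mol, in most cases within 0.7 kcal/mol (so far does the span reach from its median); the margin speaks of the shift alone and leaves open whether the continuum model is right; with 0.7 kcal/mol of margin on 1.2 kcal/mol, eight cases of ten share the sign of the shift, while its size runs from -1.8 kcal/mol to -0.5 kcal/mol. With this step's own numbers the rule reads 20.8 kcal/mol less 1.2 kcal/mol, or 19.6 kcal/mol; computed in the conductor-like model of acetonitrile, the barrier is 19.3 kcal/mol, a distance of 0.3 kcal/mol, inside the margin; with nothing taken off the gap would be 1.5 kcal/mol.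

How often such an estimate holds was counted on some computed cases of the class; for further cases it may hold less often.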